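Notes to self on the acyl shift in `C[C:8](C)=[C:4](C)[NH:3][C:6](=O)O`. What the forecaster could see: the two drawn structures, the list of bonds that change, the method and the medium. What it could not see: any energy, any length, any bond order from the calculation.

The structures first. The reactant `C[C:8](C)=[C:4](C)[NH:3][C:6](=O)O` carries a carboxyl group on nitrogen. N3 is bonded to the carboxyl carbon C6 and to the alkene carbon C4, and C4 is double-bonded to C8, which bears two methyl groups. The product is `[H]/[N:3]=[C:4](/C)[C:8](C)(C)[C:6](=O)O`. Here C6 sits on C8, and N3 keeps its hydrogen. Reading the labelled reaction `C[C:4](=[C:8](C)C)[NH:3][C:6](=O)O>>[H]/[N:3]=[C:4](/C)[C:8](C)(C)[C:6](=O)O`: C6-C8 forms, N3-C6 breaks, N3-C4 rises to a double bond, C4-C8 drops to a single bond. The reacting atoms N3, C4, C8 and C6 form a ring of four atoms at the transition state. So the carboxyl carbon walks from one end of a three-atom chain to the other.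

Now the forecast. The forecaster pictured an internal attack of C8 on C6, with the nitrogen lone pair expected to push into the new imine as the nitrogen lets go. It reasoned that a migration through so small a ring should be costly in the gas phase. The forecaster argued that the conjugation of the nitrogen with the carboxyl group would have to be given up. It also thought that making a quaternary carbon at C8 would add to the cost. The forecaster judged that the acid hydroxyl would offer no help. Those were the considerations from which its barrier was guessed. On thermodynamics, the forecaster reasoned that the imine and the new carbon-carbon bond should pay back what is lost, so the overall energy change was expected to be small. From that it inferred that the saddle point should lie midway, with both changing bonds still partly there. For the distances, the forecaster thought that the small ring would keep both compressed relative to an open transition state, and the forming bond was expected to be the longer of the two.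

On to the calculation, geometry first. The new bond has C6-C8 measuring 1.53 Å at the product end of the path, and the optimised saddle point has C6-C8 measuring 2.20 Å at the transition state. The forecast of 2.10 Å for C6-C8 came out 0.10 Å too short, which counts as a hit. The carbamate linkage has N3-C6 measuring 1.37 Å at the reactant end of the path, and the saddle point shows N3-C6 measuring 2.03 Å at the transition state. For this second distance, the forecast of 1.92 Å for N3-C6 came out 0.11 Å too short, which counts as a hit.

Next question: how far has each bond come in electronic terms? One convention to fix: the charges are IAO charges and the bond orders are of Wiberg's kind, in the IAO basis, at B3LYP-D3(BJ)/def2-SVP. Within the ring I find a bond order of 0.23 for C6-C8 at the transition state and a bond order of 0.30 for N3-C6. Turned into progress, C6-C8 stands at 23% of its change in bond order, while N3-C6 stands at 75% of its change in bond order. The sequence is worth noting: along the path N3-C6 changes before C6-C8, and the path has a single stage. The two bonds of the chain show a bond order of 1.15 for N3-C4 at the transition state and a bond order of 1.17 for C4-C8. The nitrogen goes from a charge of -0.32 e on N3 at the reactant end of the path to a charge of -0.52 e on N3 at the transition state. Averaging, on average the two forming and breaking bonds stand at 49% of their change in bond order. As to where the saddle point lies on the path, the blind forecast that the transition state would be central holds: this is a central transition state.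

Finally the energies. Convention for these notes: the level is ωB97M-V/def2-TZVP//B3LYP-D3(BJ)/def2-SVP in the gas phase and the energies are given in electronic energy, unless something else is named; a barrier is counted from the minimum at the reactant end of the path. The two ends of the path are linked by a reaction energy in electronic energy between the minima at the two ends of the path at ωB97M-V/def2-TZVP//B3LYP-D3(BJ)/def2-SVP in the gas phase that comes to 4.0 kcal/mol. The climb to the four-atom ring is a barrier of 85.5 kcal/mol in electronic energy above the minimum at the reactant end of the path at ωB97M-V/def2-TZVP//B3LYP-D3(BJ)/def2-SVP in the gas phase. Here the blind forecast of 42.0 kcal/mol for the barrier in electronic energy above the minimum at the reactant end of the path at ωB97M-V/def2-TZVP//B3LYP-D3(BJ)/def2-SVP in the gas phase came out 43.5 kcal/mol too low.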